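The question is what number deserves the name of the barrier of this step, and what happens to that number when the kind of energy, the level or the medium changes.

The ring of atoms in which the bonds change stands in `C/[CH:9]=[CH:2]/[CH:8]=[CH:3]/Cl.CCOC[CH:5]=[O:7]>>CCOC[C@@H:5]1[C@@H:9](C)[CH:2]=[CH:8][C@@H:3](Cl)[O:7]1`: six atoms, C9, C2, C8, C3, O7 and C5, and the transition state is exo. C9-C5 and C3-O7 form. C5-O7 drops to a single bond, as do C9-C2 and C8-C3, while C2-C8 rises to a double bond. The methyl group stays on C9, the chlorine on C3 and the ethoxymethyl group on C5. The drawn product is a six-membered ring that holds O7, with C5 and C3 as its neighbours.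

The step drawn here, read from left to right, is a hetero-Diels-Alder reaction of a diene with a heterodienophile.

How high is the barrier of this step, and does it keep one value from one kind of energy to the next? What becomes of it on the same geometries at other levels, and with a solvent model?

Unless something else is named, an energy here is an electronic energy at ωB97M-V/def2-TZVP on geometries from B3LYP-D3(BJ)/def2-SVP in the gas phase and a barrier is counted from the separated molecules. Starting from the bare electronic energy, the calculation gives a barrier of 27.7 kcal/mol in electronic energy above the separated molecules at ωB97M-V/def2-TZVP//B3LYP-D3(BJ)/def2-SVP in the gas phase.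

Zero-point energy is the next term, and with it the step has a barrier of 30.1 kcal/mol in electronic energy with zero-point energy above the separated molecules at ωB97M-V/def2-TZVP//B3LYP-D3(BJ)/def2-SVP in the gas phase. The enthalpy of activation is the difference in enthalpy between the transition state and the separated molecules. Enthalpy gives the step a barrier of 28.9 kcal/mol in enthalpy above the separated molecules at ωB97M-V/def2-TZVP//B3LYP-D3(BJ)/def2-SVP in the gas phase.

Free energy comes in four variants, which differ in the treatment of the low modes and in the standard state. The harmonic treatment gives a barrier of 43.8 kcal/mol in free energy (harmonic, 1 atm) above the separated molecules at ωB97M-V/def2-TZVP//B3LYP-D3(BJ)/def2-SVP in the gas phase. The other treatment of the low modes brings a barrier of 44.5 kcal/mol in free energy (low modes after Grimme, 1 atm) above the separated molecules at ωB97M-V/def2-TZVP//B3LYP-D3(BJ)/def2-SVP in the gas phase. Going back to the harmonic treatment and changing the standard state leads to a barrier of 41.9 kcal/mol in free energy (harmonic, 1 M) above the separated molecules at ωB97M-V/def2-TZVP//B3LYP-D3(BJ)/def2-SVP in the gas phase. With both changes in place, the step has a barrier of 42.6 kcal/mol in free energy (low modes after Grimme, 1 M) above the separated molecules at ωB97M-V/def2-TZVP//B3LYP-D3(BJ)/def2-SVP in the gas phase.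

What do other levels make of the same geometries? With the saddle point and the minima on both sides kept as optimised at B3LYP-D3(BJ)/def2-SVP, the barrier in electronic energy above the separated molecules in the gas phase comes to 21.3 kcal/mol at B3LYP-D3(BJ)/def2-SVP, 23.8 kcal/mol at M06-2X/6-31G(d), 23.4 kcal/mol at PBE0-D3(BJ)/def2-TZVP, 27.9 kcal/mol at ωB97X-D/6-311+G(d,p) and 27.7 kcal/mol at ωB97M-V/def2-TZVP. Against the geometry's own level, in electronic energy in the gas phase, the change from B3LYP-D3(BJ)/def2-SVP to M06-2X/6-31G(d)//B3LYP-D3(BJ)/def2-SVP raises the barrier, counted from the separated molecules, by 2.5 kcal/mol. Likewise, in electronic energy in the gas phase, the change from B3LYP-D3(BJ)/def2-SVP to PBE0-D3(BJ)/def2-TZVP//B3LYP-D3(BJ)/def2-SVP raises the barrier, counted from the separated molecules, by 2.1 kcal/mol. Finally, in electronic energy in the gas phase, the change from B3LYP-D3(BJ)/def2-SVP to ωB97X-D/6-311+G(d,p)//B3LYP-D3(BJ)/def2-SVP raises the barrier, counted from the separated molecules, by 6.6 kcal/mol.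

Solvent models come last, two for each of two media. At B3LYP-D3(BJ)/def2-SVP, in electronic energy, a conductor-like polarizable continuum model of acetonitrile in place of the gas phase raises the barrier, counted from the separated molecules, by 1.2 kcal/mol. Next, at B3LYP-D3(BJ)/def2-SVP, in electronic energy, the SMD (solvation model based on density) continuum model of acetonitrile in place of the gas phase raises the barrier, counted from the separated molecules, by 1.3 kcal/mol. In the second solvent, at B3LYP-D3(BJ)/def2-SVP, in electronic energy, a conductor-like polarizable continuum model of toluene in place of the gas phase moves the barrier, counted from the separated molecules, by 0.7 kcal/mol: the two values count as about the same. Then, at B3LYP-D3(BJ)/def2-SVP, in electronic energy, the SMD (solvation model based on density) continuum model of toluene in place of the gas phase raises the barrier, counted from the separated molecules, by 1.4 kcal/mol.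

Where does the closing of the ring lead? The path ends with a -27.5 kcal/mol reaction energy in electronic energy between the minima at the two ends of the path at B3LYP-D3(BJ)/def2-SVP in the gas phase. The step has a -29.0 kcal/mol reaction energy in electronic energy between the minima at the two ends of the path at ωB97M-V/def2-TZVP//B3LYP-D3(BJ)/def2-SVP in the gas phase.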